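On the alkyne `[CH:2]#[C:8]COC` the two carbons of the triple bond have different neighbours: C8 carries the methoxymethyl group, and C2 carries only a hydrogen. The ether oxygen is joined to the methylene carbon next to C8, so it stands two bonds from C8. The ketene `[CH2:1]=[C:9]=O` also offers us two carbons: C9 bears the oxygen, and C1 is a methylene end with two hydrogens. Each carbon of the ketene has to find a carbon of the alkyne.

Two pairings are possible, and we write both on the board. One pairing sends C9 to the substituted carbon: `O=[C:9]=[CH2:1].COC[C:8]#[CH:2]>>COC[C:8]1=[CH:2][CH2:1][C:9]1=O`. Here C9-C8 forms and C1-C2 forms, and the product is `COC[C:8]1=[CH:2][CH2:1][C:9]1=O`. The other pairing sends C9 to the unsubstituted carbon: `O=[C:9]=[CH2:1].COC[C:8]#[CH:2]>>COC[C:8]1=[CH:2][C:9](=O)[CH2:1]1`. Here C9-C2 forms and C1-C8 forms, and the product is `COC[C:8]1=[CH:2][C:9](=O)[CH2:1]1`. We call these the substituted path and the unsubstituted path. Both drawn products hold a four-membered ring. On both paths C1-C9 drops to a single bond and C8-C2 drops to a double bond. The methoxymethyl group stays on C8 throughout. What separates the two products is where C8 stands in the ring: next to the carbonyl carbon on the substituted path, across the ring from it on the unsubstituted path.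

What should we anticipate from the drawings alone? The forecaster reasoned from these structures and nothing else. The forecaster reasoned that C9 would be the electrophilic site of the ketene. The forecaster argued that the choice of alkyne carbon for C9 would decide the matter. Attack of C9 on C2 would leave positive character on C8, and the attached carbon substituent should carry that character better than a hydrogen would. Attack of C9 on C8 would put the positive character on C2 instead. The forecaster pictured that this approach would push the methoxymethyl group toward the carbonyl carbon and its oxygen. The forecaster judged that the slender methylene end C1 would be the easier bonding partner for C8. Both lines of thought would point the same way, and the forecaster expected that the unsubstituted path would have the lower barrier.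

Now the barriers, and a word on how we count them: energies are given in electronic energy at ωB97M-V/def2-TZVP//B3LYP-D3(BJ)/def2-SVP in the gas phase, unless something else is named, and a barrier is counted from the separated molecules. The blind forecast that the unsubstituted carbon to carbonyl carbon path would have the lower barrier does not hold: the barrier in electronic energy above the separated molecules at ωB97M-V/def2-TZVP//B3LYP-D3(BJ)/def2-SVP in the gas phase on the unsubstituted carbon to carbonyl carbon path, 29.3 kcal/mol, and that on the substituted carbon to carbonyl carbon path, 30.1 kcal/mol, are about the same. Set as one gap on the board, the barrier in electronic energy above the separated molecules at ωB97M-V/def2-TZVP//B3LYP-D3(BJ)/def2-SVP in the gas phase of the substituted carbon to carbonyl carbon path and that of the unsubstituted carbon to carbonyl carbon path lie 0.8 kcal/mol apart, which counts as about the same. The unsubstituted carbon to carbonyl carbon path and the substituted carbon to carbonyl carbon path lie too close to name a winner.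

We turn to the saddle points, and a word on the bookkeeping comes with them: the charges are IAO charges and the bond orders are of Wiberg's kind, in the IAO basis, at B3LYP-D3(BJ)/def2-SVP. Where does each saddle point stand between the separate molecules and the ring? The transition state is central in both paths. Each saddle point has two new carbon-carbon bonds on the way, and we ask of each pair which one has moved on further. C9-C8 is further along than C1-C2 at the transition state of the substituted carbon to carbonyl carbon path. C9-C2 is further along than C1-C8 at the transition state of the unsubstituted carbon to carbonyl carbon path. Next come the quantities that the two paths share: the two paths are about the same in the mean share of their change in bond order that the two forming bonds have made, the charge on C1, the charge on C9 and the synchronicity, all at the transition state.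

What differs sits on the two alkyne carbons, and we take one saddle point at a time. The calculation places a charge of -0.16 e on C2 at the transition state of the unsubstituted carbon to carbonyl carbon path beside a charge of 0.08 e on C8. Across the board we write a charge of -0.02 e on C8 at the transition state of the substituted carbon to carbonyl carbon path beside a charge of -0.10 e on C2.

How do the two rings compare once they are closed? The reaction energy in electronic energy between the separate, relaxed molecules of the two sides at ωB97M-V/def2-TZVP//B3LYP-D3(BJ)/def2-SVP in the gas phase on the unsubstituted carbon to carbonyl carbon path, -39.9 kcal/mol, and that on the substituted carbon to carbonyl carbon path, -39.3 kcal/mol, are about the same. One more pair of barriers goes on the board. The barrier in electronic energy above the separated molecules at B3LYP-D3(BJ)/def2-SVP in the gas phase on the unsubstituted carbon to carbonyl carbon path, 22.1 kcal/mol, is lower than that on the substituted carbon to carbonyl carbon path, 23.4 kcal/mol.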